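`Fc1cc(F)cc([C@H:6]([CH:9]=[CH2:7])[O:3][C:8](C(F)(F)F)=[NH:2])c1`

The reactant holds a chain of six reacting atoms, running N2, C8, O3, C6, C9, C7. C6 is a benzylic carbon: it bears a hydrogen, a phenyl ring with two fluorine substituents, the oxygen O3 and the vinyl carbon C9. C9 is doubly bonded to C7, a terminal methylene end. O3 is joined to C8, and C8 carries a trifluoromethyl group and a double bond to N2, which holds one hydrogen. The step as drawn is `Fc1cc(F)cc([C@H:6]([CH:9]=[CH2:7])[O:3][C:8](C(F)(F)F)=[NH:2])c1>>Fc1cc(F)cc(/[CH:6]=[CH:9]\[CH2:7][NH:2][C:8](C(F)(F)F)=[O:3])c1`. The step drawn here, read from left to right, is a [3,3]-sigmatropic rearrangement of an allylic imidate to an amide (the Overman type). Throughout, the bond orders are of Wiberg's kind, in the IAO basis.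

Reading the two sides against each other, N2-C7 forms and O3-C6 breaks. C8-O3 rises to a double bond and N2-C8 drops to a single bond, so a carbonyl group appears at C8, with the trifluoromethyl group still on it. C6-C9 rises to a double bond and C9-C7 drops to a single bond, so the alkene now stands on the carbon that bears the aryl ring, and C7 becomes a methylene group on N2. In the product N2 carries C7 and C8 and keeps its one hydrogen. The trifluoromethyl group and the aryl ring take no part in the drawn bond changes. At the transition state the reacting atoms form a ring of six atoms, chair in shape.

For the energies, what follows is electronic energy at B3LYP-D3(BJ)/def2-SVP in the gas phase, with each barrier counted from the minimum at the reactant end of the path, wherever nothing else is named. The bonds to look at are N2-C7 and O3-C6: once 3% of the stretch of the path in which the bonds change lies behind, the electronic energy at B3LYP-D3(BJ)/def2-SVP in the gas phase has come to 18.1 kcal/mol above the minimum at the reactant end of the path; N2-C7 measures 2.65 Å (bond order 0.03), O3-C6 measures 1.54 Å (0.80). The path has a single stage. How high is the barrier of the step? The step has a barrier that comes to 29.3 kcal/mol above the minimum at the reactant end of the path, in electronic energy at B3LYP-D3(BJ)/def2-SVP in the gas phase, beside a barrier that comes to 36.4 kcal/mol above the minimum at the reactant end of the path, in electronic energy at ωB97M-V/def2-TZVP//B3LYP-D3(BJ)/def2-SVP in the gas phase. Where does the transition state lie? The transition state is reached at 42% of the stretch of the path in which the bonds change. And how far have N2-C7 and O3-C6 changed there? At the transition state the two forming and breaking bonds stand, on average, at 44% of their change in bond order; under 40% counts as early and over 60% as late, so it is central; the per cent of the stretch measures something else, the place on the way. Which of the two bonds has come further at that point? At the transition state, N2-C7 is less advanced than O3-C6. Do the two bonds change together or one after the other? Along the path N2-C7 lags behind O3-C6. For the two bonds in turn, O3-C6 reaches half of its change at 33% of the stretch of the path in which the bonds change, and N2-C7 reaches half of its change at 61% of that stretch.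

The atoms to look at next are again N2 and C7, with O3 and C6: once 50% of the stretch of the path in which the bonds change lies behind, the electronic energy at B3LYP-D3(BJ)/def2-SVP in the gas phase has come to 28.9 kcal/mol above the minimum at the reactant end of the path; N2-C7 measures 2.21 Å (bond order 0.34), O3-C6 measures 2.11 Å (0.25). At 50% of that stretch the path is not yet at its end: the energy there lies 50.9 kcal/mol above the minimum at the product end of the path. The calculation gives a -22.0 kcal/mol reaction energy between the minima at the two ends of the path, in electronic energy at B3LYP-D3(BJ)/def2-SVP in the gas phase.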